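`[H]/[N:7]=[CH:1]/[CH:2]=[CH:8]\C.[CH4:5]`

The ring in which the bonds change, at the saddle point, has six atoms: C5, H5, N7, C1, C2 and C8, joined round in that sequence. These atoms, apart from H5, carry their labels in the reaction as drawn: `[H]/[N:7]=[CH:1]/[CH:2]=[CH:8]\C.[CH4:5]>>C[CH:8](/[CH:2]=[CH:1]\[NH2:7])[CH3:5]`. The steps of one class all share one pattern of changing bonds between the same elements; in this step a carbon-carbon bond forms, a hydrogen-nitrogen bond forms, a carbon-hydrogen bond breaks, a carbon-carbon single bond becomes a double bond, a carbon-carbon double bond becomes a single bond and a carbon-nitrogen double bond becomes a single bond; the members are steps that start from two molecules, taken from a public data set and computed anew. The class takes in which changing bonds share an atom and leaves out all else in a structure; in size the members go up to 9 non-hydrogen atoms. One molecule is an imine joined to an alkene, a chain in which N7 is double-bonded to C1, C1 is single-bonded to C2, and C2 is double-bonded to C8. N7 carries one hydrogen, C1 and C2 carry one hydrogen each, and C8 carries one hydrogen and a methyl group. The other molecule is methane, with C5 as its carbon and H5 as one of its four hydrogens. The C5-H5 bond breaks. H5 goes to the nitrogen, where the N7-H5 bond forms. C5 keeps its other three hydrogens, and the new C8-C5 bond joins it to the end of the chain. Along the chain, N7-C1 drops to a single bond, C2-C1 rises to a double bond and C8-C2 drops to a single bond. The product is an enamine: N7 now bears two hydrogens, and C8 bears two methyl groups and one hydrogen. In this class two molecules meet at the saddle point; its barriers here are measured from the separated molecules, at B3LYP-D3(BJ)/def2-SVP, on that level's own geometries and harmonic frequencies, each gas ideal at 1 atm, 298.15 K. A Gibbs free energy of activation adds to the electronic barrier the changes in zero-point energy, thermal enthalpy and, times minus the temperature, entropy. This step's barrier goes from 48.2 kcal/mol in electronic energy to 57.3 kcal/mol in free energy: by +9.1 kcal/mol. +11.2 kcal/mol is the entropy term by itself: where two molecules moved and turned freely, one unit does so at the saddle point, and the rest has become vibration. Over 48 counted steps of the class: a median correction of +10.1 kcal/mol, +8.0 kcal/mol to +11.2 kcal/mol for four in five; this step's correction lies inside that range. On a further step of the class add 10.1 kcal/mol to the electronic barrier and keep a margin of 2.1 kcal/mol: that held in at least four of five counted steps. For this step the sum is 58.3 kcal/mol, the computed barrier 57.3 kcal/mol: a gap of 1.0 kcal/mol, inside the margin.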